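`COC(=O)[C:3](C#N)=[N+:7]=[N-:6].C[C:1]#[C:9]Br>>COC(=O)[C@:3]1(C#N)[N:7]=[N:6][C:9](Br)=[C:1]1C`

`C=C[C:3](C(=O)OC)=[N+:7]=[N-:6].C[C:1]#[C:9]Br>>C=C[C@@:3]1(C(=O)OC)[N:7]=[N:6][C:9](Br)=[C:1]1C`

The two reactions shown share their class: either one, taken from left to right as drawn, is a 1,3-dipolar cycloaddition of a diazo compound to an alkyne.

Both left-hand sides hold the same alkyne, with a methyl group on C1 and a bromine atom on C9, and a diazo compound whose carbon C3 carries a methyl ester group and is bound to N7, with N6 at the terminus; N7 bears a positive formal charge and N6 a negative one. Each right-hand side is one neutral molecule containing a ring of five atoms, in the order C3, N7, N6, C9, C1. Two bonds form in both reactions: C3-C1 and N6-C9. No bond is lost outright: C3-N7 drops to a single bond, the C1-C9 triple bond becomes a double bond, and the formal charges on N7 and N6 are gone. The one group changed is the second substituent on C3: a cyano group in the cyano member and a vinyl group in the vinyl member. In each member this group stands on C3, an atom whose bonds change: on the left-hand side on the diazo carbon, on the right-hand side on the ring carbon bound to N7 and C1.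

Lower means further towards the negative; at 1.0 kcal/mol or less apart, two reaction energies are too close to call; at neither level is a structure relaxed again: reactants and products stand as optimised at B3LYP-D3(BJ)/def2-SVP; only the level changes; the reaction energies stay electronic and in the gas phase; one definition serves both members: right-hand side less left-hand side, taken between the separate, relaxed molecules of the two sides.

For the reaction energy at M06-2X/def2-TZVP the calculation returns -39.5 kcal/mol for the cyano member and -40.0 kcal/mol for the vinyl member, 0.5 kcal/mol from each other: no lower member is named.

At ωB97M-V/def2-TZVP the reaction energy of the cyano member is -46.2 kcal/mol and that of the vinyl member -47.3 kcal/mol; the two differ by 1.1 kcal/mol, with the vinyl member the lower.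

The vinyl member's reaction energy less the cyano member's equals the energy of an exchange on paper, in which the vinyl member's reaction runs forwards and the cyano member's backwards.

On going from M06-2X/def2-TZVP to ωB97M-V/def2-TZVP the reaction energy of the cyano member shifts by -6.7 kcal/mol, the one of the vinyl member by -7.3 kcal/mol; that takes the difference from -0.5 kcal/mol to -1.1 kcal/mol: a change of 0.6 kcal/mol.

For this class the count runs over 329 pairs, which draw on 315 reactions: the median shift of a reaction energy is 5.1 kcal/mol in size, the median change of a difference 0.4 kcal/mol; eight in ten differences change by 0.7 kcal/mol or less; for the 261 pairs that can be ranked at M06-2X/def2-TZVP, the ranking at ωB97M-V/def2-TZVP is the same in 254, reversed in none and too close to call in 7; the pairs counted for the class include this pair.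

On a further pair from this class, the difference at M06-2X/def2-TZVP is kept as the estimate at ωB97M-V/def2-TZVP, with 0.7 kcal/mol either way covering eight cases out of ten; the ranking is kept in 254 of 261 ranked pairs; one reaction energy alone shifts by 5.1 kcal/mol in the median, at least double the 0.4 kcal/mol of a difference; the 0.7 kcal/mol reflects how the differences scatter, not how accurate either level is.

In this pair the difference changes by 0.6 kcal/mol, within the rule's 0.7 kcal/mol; and a ranking is possible at ωB97M-V/def2-TZVP (the vinyl member lower) but not at M06-2X/def2-TZVP.

How often such an estimate holds was counted on some computed cases of the class; for further cases it may hold less often.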